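`COC(=O)CC[C:1](=[O:9])[CH2:6][SiH3:8]>>COC(=O)CC[C:1]([O:9][SiH3:8])=[CH2:6]`

`C1COC(C[C:1](=[O:9])[CH2:6][SiH3:8])O1>>C1COC(C[C:1]([O:9][SiH3:8])=[CH2:6])O1`

The pair shown is made of two reactions of a single class: from left to right as drawn, a 1,3-shift of a silyl group from carbon to oxygen each time.

One group is swapped between the two structures: where the (methoxycarbonyl)methyl member carries a methylene carbon bearing a methyl ester, the 1,3-dioxolan-2-yl member carries a five-membered acetal ring with two oxygens, attached through the ring carbon that lies between those oxygens. On the left-hand side, each member is a ketone: C1 has a double bond to O9 and a single bond to the methylene carbon C6, and C6 holds the silyl group through Si8. The right-hand side of both members has Si8-O9 as a new bond and has lost Si8-C6; C6-C1 rises to a double bond, and C1-O9 drops to a single bond. That leaves C6 as a terminal methylene and O9 as the link between C1 and silicon, and each product is an enol silyl ether. On both sides the changed group is one carbon removed from the atoms whose bonds change: a single methylene lies between it and C1.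

The four numbers rest on the structures optimised at B3LYP-D3(BJ)/def2-SVP, on which the harmonic frequencies are computed at the same level; the four reaction energies are computed at B3LYP-D3(BJ)/def2-SVP for the gas phase; either member's reaction energy is a difference between the reactant and the product, each at its lowest located minimum: right-hand side less left-hand side; lower means more negative or less positive, and a lower member is named only where the two differ by more than 1.0 kcal/mol; free energy is meant at 298.15 K, with each molecule as an ideal gas at 1 atm.

The (methoxycarbonyl)methyl member has a reaction energy of -3.9 kcal/mol in electronic energy, the 1,3-dioxolan-2-yl member one of -4.3 kcal/mol: a difference of 0.4 kcal/mol, too close to call.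

In free energy the (methoxycarbonyl)methyl member shows a reaction energy of -2.6 kcal/mol, the 1,3-dioxolan-2-yl member one of -4.2 kcal/mol; the two differ by 1.6 kcal/mol, with the 1,3-dioxolan-2-yl member the lower.

The 1,3-dioxolan-2-yl member's reaction energy less the (methoxycarbonyl)methyl member's equals the energy of an exchange on paper, in which the 1,3-dioxolan-2-yl member's reaction runs forwards and the (methoxycarbonyl)methyl member's backwards.

The step from electronic energy to free energy changes the reaction energy of the (methoxycarbonyl)methyl member by +1.3 kcal/mol and that of the 1,3-dioxolan-2-yl member by +0.1 kcal/mol; the difference was -0.4 kcal/mol and becomes -1.6 kcal/mol: a change of 1.2 kcal/mol.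

From 185 reactions of this class 196 pairs were formed and counted: the median sizes are 0.5 kcal/mol for the shift of a reaction energy and 0.6 kcal/mol for the change of a difference; in eight pairs out of ten the change stays at 1.2 kcal/mol or less; 145 pairs can be ranked in electronic energy, and in free energy the ranking is unchanged in 136, reversed in none and lost, as too close, in 9; this pair was itself counted.

If the pair is a new one of this class, take the difference as it stands in electronic energy and use that value in free energy: eight pairs out of ten stay within 1.2 kcal/mol; in 136 of the 145 ranked pairs the lower member stays the same; for a single reaction energy the median shift, 0.5 kcal/mol, is not above the 0.6 kcal/mol by which a difference changes; the 1.2 kcal/mol reflects how the differences scatter, not how accurate the harmonic treatment is.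

Held against that rule, this pair's difference changes by 1.2 kcal/mol, within the rule's 1.2 kcal/mol; and a ranking is possible in free energy (the 1,3-dioxolan-2-yl member lower) but not in electronic energy.

How often such an estimate holds was counted on some computed cases of the class; for further cases it may hold less often.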